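The reaction as drawn is `CC(C)/[CH:3]=[S+:2]/[O-:8].FC(F)C[C:1]#[CH:9]>>CC(C)[C@H:3]1[S:2][O:8][C:1](CC(F)F)=[CH:9]1`. On the left, C3 carries one hydrogen and an isopropyl group and is doubly bonded to S2, which bears a formal positive charge. S2 also holds O8, which bears a formal negative charge. In the other partner, the triple bond C1-C9 ends in a hydrogen on C9, while C1 carries a methylene group with a difluoromethyl group beyond it. Two new bonds form, C3-C9 and O8-C1. C3-S2 drops to a single bond. The product is a ring of five atoms, in the order C3, S2, O8, C1 and C9, with a double bond between C1 and C9. The step drawn here, read from left to right, is a 1,3-dipolar cycloaddition of a sulfine (a thiocarbonyl oxide) to an alkyne. This sulfine has two forms, and this step starts from the one with the larger group on carbon across from the oxygen; its barrier and reaction energy count from that form alone.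

How high is the saddle point between these two ends? Can one number answer that, when the same saddle point may be quoted in several kinds of energy and from more than one zero? A convention comes first: the level is ωB97M-V/def2-TZVP//B3LYP-D3(BJ)/def2-SVP in the gas phase, the energies are given in electronic energy and a barrier is counted from the separated molecules, unless something else is named. On this convention the calculation gives a barrier of 18.9 kcal/mol above the separated molecules, in electronic energy at ωB97M-V/def2-TZVP//B3LYP-D3(BJ)/def2-SVP in the gas phase.

The kinds of energy now follow one another. With zero-point energy included, the saddle point stands at a barrier of 19.9 kcal/mol above the separated molecules, in electronic energy with zero-point energy at ωB97M-V/def2-TZVP//B3LYP-D3(BJ)/def2-SVP in the gas phase. Enthalpy gives a barrier of 19.4 kcal/mol above the separated molecules, in enthalpy at ωB97M-V/def2-TZVP//B3LYP-D3(BJ)/def2-SVP in the gas phase. The harmonic treatment of free energy brings a barrier of 32.6 kcal/mol above the separated molecules, in free energy (harmonic, 1 atm) at ωB97M-V/def2-TZVP//B3LYP-D3(BJ)/def2-SVP in the gas phase. The treatment of low modes after Grimme gives each vibration an entropy between that of a harmonic oscillator and that of a free rotor, closer to the rotor the softer the vibration, while zero-point energy and enthalpy stay harmonic. With that treatment the calculation has a barrier of 33.7 kcal/mol above the separated molecules, in free energy (low modes after Grimme, 1 atm) at ωB97M-V/def2-TZVP//B3LYP-D3(BJ)/def2-SVP in the gas phase. A change of standard state leads to a barrier of 30.8 kcal/mol above the separated molecules, in free energy (harmonic, 1 M) at ωB97M-V/def2-TZVP//B3LYP-D3(BJ)/def2-SVP in the gas phase for the harmonic treatment and to a barrier of 31.8 kcal/mol above the separated molecules, in free energy (low modes after Grimme, 1 M) at ωB97M-V/def2-TZVP//B3LYP-D3(BJ)/def2-SVP in the gas phase for the low modes.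

From where is the barrier counted? The two partners also form a complex, and this minimum offers a zero of its own. Counted from there, the saddle point stands at a barrier of 24.0 kcal/mol above the complex of the two partners, in electronic energy at ωB97M-V/def2-TZVP//B3LYP-D3(BJ)/def2-SVP in the gas phase. The free energy from the same zero is a barrier of 27.8 kcal/mol above the complex of the two partners, in free energy (harmonic, 1 atm) at ωB97M-V/def2-TZVP//B3LYP-D3(BJ)/def2-SVP in the gas phase. The distance between the two zeros can also be read at the level of the geometries. Counted from the complex of the two partners the barrier in electronic energy at B3LYP-D3(BJ)/def2-SVP in the gas phase is 8.5 kcal/mol higher than counted from the separated molecules. The depth of the complex is no sharp number here: in a double-zeta basis close partners borrow each other's basis functions, and that lowers both the complex and the transition state by a few kcal/mol against the separated molecules.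

Last comes the question of where the step leads. The path has a -50.3 kcal/mol reaction energy between the minima at the two ends of the path, in electronic energy at ωB97M-V/def2-TZVP//B3LYP-D3(BJ)/def2-SVP in the gas phase. It also has a -59.9 kcal/mol reaction energy between the minima at the two ends of the path, in electronic energy at B3LYP-D3(BJ)/def2-SVP in the gas phase.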